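Which bonds change in `C[N:9]=[N+:4]=[N-:6].C/[CH:2]=[CH:1]/[N+](=O)[O-]>>C[N:9]1[N:4]=[N:6][C@@H:1]([N+](=O)[O-])[C@@H:2]1C`, what does its transition state look like, and how high is its barrier?

The bonds change in a ring of five atoms: N9, N4, N6, C1 and C2. The step drawn here, read from left to right, is a 1,3-dipolar cycloaddition of an azide to an alkene. Partner A is `C[N:9]=[N+:4]=[N-:6]`, which bears N4, N6 and N9, and partner B is `C/[CH:2]=[CH:1]/[N+](=O)[O-]`, which bears C1 and C2. N9 carries a methyl group. In partner B, C1 carries the nitro group and C2 carries a methyl group. Partner A has formal charges on N4 and N6, and the ring of the product has none. Two bonds form, N9-C2 and N6-C1. N9-N4 drops to a single bond, and C2-C1 drops to a single bond. The product `C[C@H]1[C@H]([N+](=O)[O-])N=NN1C` has a five-membered ring.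

The drawing leaves open how long the new bonds are at the transition state, how far each has come, and which partner gives electrons to the other. The optimised saddle point has lengths of 2.01 Å for N9-C2 and 2.25 Å for N6-C1 at the transition state. The finished ring has an N9-C2 distance of 1.47 Å at the product end of the path and an N6-C1 distance of 1.48 Å.

How far have these bonds come? Bond orders are Wiberg bond orders in the IAO basis and charges are IAO charges, at B3LYP-D3(BJ)/def2-SVP. The calculation finds N9-C2 with a bond order of 0.41 at the transition state and N6-C1 with a bond order of 0.30. In terms of progress, N9-C2 stands at 42% of its change in bond order, and N6-C1 stands at 30% of its change in bond order. And the bonds inside the partners? The same structure has N9-N4 with a bond order of 1.40, C2-C1 with a bond order of 1.45 and N4-N6 with a bond order of 2.16.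

Where between the two ends does this structure lie? The two forming bonds have made 36% of their change in bond order on average, and the transition state is early. The path has a single stage, with a synchronicity of 0.83 at the transition state.

Which partner gives electrons? Partner A has given up 0.08 e of charge at the transition state, and partner B has taken up 0.08 e of charge at the transition state.

How high is the barrier? Here the level is ωB97M-V/def2-TZVP//B3LYP-D3(BJ)/def2-SVP in the gas phase, energies are told in electronic energy and a barrier is measured from the complex of the two partners, save where something else is named. The calculation gives a barrier of 20.4 kcal/mol at ωB97M-V/def2-TZVP//B3LYP-D3(BJ)/def2-SVP in the gas phase, in electronic energy, above the complex of the two partners.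

What does it cost to bend each partner into shape? The electronic distortion energy of partner B at B3LYP-D3(BJ)/def2-SVP in the gas phase, 9.8 kcal/mol, is smaller than that of partner A, 19.9 kcal/mol. Set against these costs is an electronic interaction energy of -19.3 kcal/mol between the two distorted partners at the transition state at B3LYP-D3(BJ)/def2-SVP in the gas phase.

Where does the step end? The path closes with a -23.9 kcal/mol reaction energy at ωB97M-V/def2-TZVP//B3LYP-D3(BJ)/def2-SVP in the gas phase, in electronic energy, between the minima at the two ends of the path.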